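`C[C:4](=N)[CH3:8].C[NH:1]N`

H1-C8, N1-C4, N1-H1 and C8-C4 are the bonds to keep an eye on in this reaction: `C[C:4](=N)[CH3:8].C[NH:1]N>>[H]/N=[C:4](/C)[N:1](C)N.[CH4:8]`. The steps of one class all share one pattern of changing bonds between the same elements; in this step a carbon-hydrogen bond forms, a carbon-nitrogen bond forms, a carbon-carbon bond breaks and a hydrogen-nitrogen bond breaks; the members are steps that start from two molecules, taken from a public data set and computed anew. For the class it counts which bonds change and which of them share an atom, nothing else in the molecules; no member has more than 10 non-hydrogen atoms.

One partner, `C[C:4]([CH3:8])=N`, is the imine of acetone. Its central carbon, C4, carries two methyl groups and a double bond to an imine nitrogen that bears one hydrogen; one of those methyl groups is the C8 group. The other partner, `C[NH:1]N`, is methylhydrazine, and its reacting nitrogen N1 is the substituted one: it carries a methyl group, the amino group and H1. The C8 methyl group comes off C4 as C8-C4 breaks, and H1 comes off N1 as N1-H1 breaks. The former H1 is then bonded to C8 through the new bond H1-C8, and that gives methane, `[CH4:8]`. N1 takes the place of the lost methyl group on C4 through the new bond N1-C4. At the saddle point N1, H1, C8 and C4 form a ring of four atoms. What is new in the other product, `[H]/N=[C:4](/C)[N:1](C)N`, is that link: C4 now bears N1, its remaining methyl group and the imine nitrogen, and N1 bears C4, its methyl group and the amino group.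

The geometries come from B3LYP-D3(BJ)/def2-SVP; the barriers, electronic energies in the gas phase, count from the separated molecules. +5.7 kcal/mol: by so much this step's barrier moves from B3LYP-D3(BJ)/def2-SVP, 66.7 kcal/mol, to ωB97M-V/def2-TZVP, 72.4 kcal/mol. The 90 steps of its class computed alike show +7.3 kcal/mol in the median for that change, eight of ten between +3.6 kcal/mol and +8.7 kcal/mol: this step lies inside that span. The barrier at ωB97M-V/def2-TZVP of a next step computed alike is estimated by its barrier at B3LYP-D3(BJ)/def2-SVP with the class's median added, give or take 3.7 kcal/mol: in the class itself that held for eight of ten or more of the steps. Left as it stands, this step's 66.7 kcal/mol at B3LYP-D3(BJ)/def2-SVP lies 5.7 kcal/mol from its barrier at ωB97M-V/def2-TZVP; with the median added the sum reads 74.0 kcal/mol and misses by 1.6 kcal/mol: within the allowance. The 90 steps counted include this step.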